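Which groups sit on or next to the reacting atoms in `C/[N+:7]([CH2-:5])=[CH:8]/[C:6](C)=O.CC(C)[C:1]#[CH:2]>>CC(C)[C:1]1=[CH:2][C@@H:8]([C:6](C)=O)[N:7](C)[CH2:5]1`?

As drawn, from left to right, this step is a 1,3-dipolar cycloaddition of an azomethine ylide to an alkyne.

What does the ylide `[CH2-:5]/[N+:7](C)=[CH:8]\[C:6](C)=O` carry? Its reacting chain runs from C5 through N7 to C8. C5 is a methylene end with a formal negative charge. N7 bears a methyl group and the formal positive charge, and it is double-bonded to C8. C8 bears one hydrogen and an acetyl group, whose carbonyl carbon is C6.

What does the alkyne `[CH:2]#[C:1]C(C)C` carry? It is a terminal alkyne: C2 bears a hydrogen, and C1 bears an isopropyl group.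

Which bonds change? C8-C2 forms, and C5-C1 forms. C2-C1 is a triple bond in the alkyne and a double bond in the product, and N7-C8 goes from a double bond to a single bond.

What is new in the product `C[C:6](=O)[C@@H:8]1[CH:2]=[C:1](C(C)C)[CH2:5][N:7]1C`? It has a five-membered ring made of N7, C5, C1, C2 and C8, and it has no formal charges. C8 is now a stereocentre, bearing the acetyl group and its hydrogen.

B3LYP-D3(BJ)/def2-SVP, gas phase, for energies, geometries and harmonic frequencies alike; in this class two molecules meet at the saddle point, and both barriers count from the separated molecules. Vibrations keep half a quantum each even at absolute zero: the zero-point energy; its change on the way to the saddle point goes into the barrier. +0.8 kcal/mol: that is the correction of this step, whose barrier is 4.1 kcal/mol in electronic energy and 4.9 kcal/mol with zero-point energy. Four in five of 209 counted steps of the class show a correction from +0.7 kcal/mol to +1.6 kcal/mol, median +1.2 kcal/mol; this step's correction lies inside that range. The rule to carry over: electronic barrier plus 1.2 kcal/mol gives the barrier with zero-point energy, within 0.5 kcal/mol for at least four in five counted steps. The rule's answer for this step is 5.3 kcal/mol, the calculated barrier 4.9 kcal/mol; they part by 0.4 kcal/mol: inside the margin.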